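Let us take one step together, and start with what the forecaster could see: two structures and the list of bonds that change. What it could not see was any number of the calculation, so it had no barrier, no length and no bond order to work from. The reaction as drawn is `O=[CH:7][NH:2]/[N:4]=[CH:8]/O>>[H]/[N:2]=[N:4]\[CH:8](O)[CH:7]=O`.

What can you read off? In the reactant, C7 is the formyl carbon and is bonded to N2. N2 is bonded to N4, and N4 is doubly bonded to C8, which carries a hydroxyl group. In the product, C7 is bonded to C8. So C8-C7 forms and N2-C7 breaks, while N2-N4 rises to a double bond and C8-N4 drops to a single bond. Count the reacting atoms, C7, N2, N4 and C8: they form a ring of four atoms at the transition state.

How hard should that be? The forecaster reasoned that this shift would have no easy concerted route. It argued that the migrating carbon would have to bridge N2 and C8. It expected a barrier above those of ordinary sigmatropic shifts.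

And where should the atoms stand at the saddle point? The forecaster pictured C7 roughly midway between the two termini. It expected N2-C7 to be stretched but still partly bonding. It reasoned that carbon-carbon bonds are longer than carbon-nitrogen bonds, and that the forming bond should trail slightly. The forecaster concluded that C8-C7 would be a little longer than N2-C7. It also concluded that the transition state should lie near the middle of the path.

Now turn to the calculation, and begin with the energies. Unless something else is named, an energy here is an electronic energy at M06-2X/def2-TZVP on geometries from B3LYP-D3(BJ)/def2-SVP in the gas phase, and a barrier is counted from the minimum at the reactant end of the path. For the overall balance of the step, the calculation has a reaction energy of 30.2 kcal/mol in electronic energy between the minima at the two ends of the path at M06-2X/def2-TZVP//B3LYP-D3(BJ)/def2-SVP in the gas phase. How high is the climb? On the geometries optimised at B3LYP-D3(BJ)/def2-SVP, the saddle point's and those of the minima on both sides, the barrier in electronic energy above the minimum at the reactant end of the path in the gas phase comes to 92.2 kcal/mol at B3LYP-D3(BJ)/def2-SVP, 91.3 kcal/mol at ωB97M-V/def2-TZVP and 91.9 kcal/mol at M06-2X/def2-TZVP. The blind forecast of 48.0 kcal/mol for the barrier in electronic energy above the minimum at the reactant end of the path at M06-2X/def2-TZVP//B3LYP-D3(BJ)/def2-SVP in the gas phase came out 43.9 kcal/mol too low.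

Next, the geometry. How long is the new bond? The optimised structures have C8-C7 at 1.51 Å at the product end of the path and C8-C7 at 2.21 Å at the transition state. The forecast of 2.05 Å for C8-C7 came out 0.16 Å too short.

What about the bond that breaks? You start from N2-C7 at 1.37 Å at the reactant end of the path and arrive at N2-C7 at 2.13 Å at the transition state. The forecast of 1.90 Å for N2-C7 came out 0.23 Å too short.

For the next question you need a convention: bond orders are Wiberg bond orders in the IAO basis and charges are IAO charges, at B3LYP-D3(BJ)/def2-SVP. How far have the bonds come? The saddle point carries a bond order of 0.28 for C8-C7 at the transition state and a bond order of 0.36 for N2-C7. The two remaining bonds stand at a bond order of 1.30 for N2-N4 and a bond order of 1.39 for C8-N4.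

What about the atoms? For N2, the calculation has -0.23 e on N2 at the reactant end of the path and -0.43 e on N2 at the transition state. The same comparison on C7 gives 0.30 e on C7 at the reactant end of the path and 0.26 e on C7 at the transition state. On C8 it gives 0.21 e on C8 at the reactant end of the path and 0.13 e on C8 at the transition state.

The motion across the saddle point comes with a single imaginary frequency of 921i cm-1. Of the stretching of the two forming and breaking bonds in the imaginary mode, N2-C7 makes up 74%. Along the path N2-C7 changes before C8-C7.

Put a figure on each bond: C8-C7 has covered 28% of the way to its product bond order at the transition state, and N2-C7 has covered 72% of the way to its product bond order. On average the two forming and breaking bonds stand at 50% of their change in bond order. As for the position of the saddle point on the path, the blind forecast that the transition state would be central holds: the saddle point is central.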